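Two bonds have to be made in `C/[N+:7]([O-:8])=[CH:4]/C1CC1.C/[CH:1]=[CH:2]\[N+](=O)[O-]>>C[N:7]1[O:8][C@H:1](C)[C@H:2]([N+](=O)[O-])[C@H:4]1C1CC1`: C4-C2 and O8-C1. On the way, C4-N7 drops to a single bond and C2-C1 drops to a single bond. Each of these two atom pairs stays joined in the product. As drawn, from left to right, this step is a 1,3-dipolar cycloaddition of a nitrone to an alkene.

The nitrone is `C/[N+:7]([O-:8])=[CH:4]/C1CC1`. Its three-atom chain runs O8, N7, C4: O8 carries the formal negative charge, N7 carries the formal positive charge and a methyl group, and C4 carries a hydrogen and a cyclopropyl ring. The alkene is `C/[CH:1]=[CH:2]\[N+](=O)[O-]`. C1 bears a methyl group, C2 bears a nitro group, and each of these two carbons also bears one hydrogen. The two ends of the nitrone chain, O8 and C4, take up the new bonds: O8 goes to the methyl-bearing C1, and C4 goes to the nitro-bearing C2.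

The product is `C[C@H:1]1[O:8][N:7](C)[C@H:4](C2CC2)[C@H:2]1[N+](=O)[O-]`. It holds a five-membered ring beside the three-membered cyclopropyl ring. Around the new ring the atoms run N7, O8, C1, C2, C4 and back to N7. The nitro group stays on C2, the methyl group stays on C1, and the cyclopropyl ring stays on C4. N7 and O8 carry no formal charge in the drawing of the product, and the nitro group keeps its own pair of charges. C1, C2 and C4 are drawn as stereocentres.

For the path itself, by bond order is meant the Wiberg bond order in the IAO basis. Unless something else is named, barriers are counted from the complex of the two partners and given in electronic energy, in the gas phase, at B3LYP-D3(BJ)/def2-SVP. Along the path, attention goes to the atom pairs C4-C2 and O8-C1: 2% of the way along the stretch of the path in which the bonds change, the electronic energy at B3LYP-D3(BJ)/def2-SVP in the gas phase lies 3.1 kcal/mol above the complex of the two partners; C4-C2 measures 2.89 Å (bond order 0.03), O8-C1 measures 2.49 Å (0.08).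

Where does the transition state lie? 57% of the stretch of the path in which the bonds change lies before the transition state. How high does it stand? The endo transition state carries a 14.9 kcal/mol barrier in electronic energy above the complex of the two partners at B3LYP-D3(BJ)/def2-SVP in the gas phase, alongside a 15.8 kcal/mol barrier in electronic energy above the complex of the two partners at ωB97M-V/def2-TZVP//B3LYP-D3(BJ)/def2-SVP in the gas phase. How far have the two forming bonds come at that saddle point? The two forming bonds have made 44% of their change in bond order at the transition state, on average: by that measure (under 40% early, over 60% late) it is central; where it lies on the way, in per cent of the stretch, is another measure. Along the path the bonds change in one stage.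

Beyond the transition state, C4-C2 and O8-C1 are again the contacts to look at: 74% of the way along the stretch of the path in which the bonds change, the electronic energy at B3LYP-D3(BJ)/def2-SVP in the gas phase lies 10.0 kcal/mol above the complex of the two partners; C4-C2 measures 2.04 Å (bond order 0.57), O8-C1 measures 1.67 Å (0.73). From the point at 74% of that stretch the energy has 25.1 kcal/mol yet to fall to the minimum at the product end of the path. The calculation gives a reaction energy of -15.1 kcal/mol in electronic energy between the minima at the two ends of the path at B3LYP-D3(BJ)/def2-SVP in the gas phase.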